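In `C/C(C(=O)N(C)C)=[C:4]1/[CH2:3][C:6](=O)[O:8]1>>CC(C(=O)N(C)C)=[C:4]=[CH2:3].O=[C:6]=[O:8]` two bonds have to break, C3-C6 and O8-C4, which share no atom, and no bond has to form between atoms not already joined. As drawn, from left to right, this step is a loss of carbon dioxide from a 4-alkylidene beta-lactone to an allene. The reactant `C/C(C(=O)N(C)C)=[C:4]1/[CH2:3][C:6](=O)[O:8]1` holds a four-membered ring, closed in the sequence C4, C3, C6, O8. C3 is a methylene carbon. C6 is the carbonyl carbon of the ring, bearing an exocyclic oxygen beside the ring oxygen O8. C4 is bonded to O8 and C3 and is doubly bonded, outside the ring, to an unlabelled carbon that bears a methyl group and a dimethylamide group. C3-C4 rises to a double bond, and C4 becomes the central carbon of the allene `[CH2:3]=[C:4]=C(C)C(=O)N(C)C`, with a double bond on either side and C3 as its methylene end. C6-O8 rises to a double bond, and C6, now bearing two doubly bonded oxygens, departs as carbon dioxide, `O=C=O`. On geometries from B3LYP-D3(BJ)/def2-SVP throughout: electronic energies in the gas phase, with barriers from the reactant at its lowest located minimum. At B3LYP/def2-SVP this step's barrier is 46.0 kcal/mol, at B3LYP-D3(BJ)/def2-SVP 45.6 kcal/mol: a move by -0.4 kcal/mol. Among the 60 steps of its class computed alike the median move is -0.8 kcal/mol; between -1.4 kcal/mol and -0.4 kcal/mol lie eight of ten: this step lies at the upper edge of that span. For a next step of this class computed alike, add the class's median to its barrier at B3LYP/def2-SVP and allow 0.6 kcal/mol either way for the barrier at B3LYP-D3(BJ)/def2-SVP: it held in eight of ten or more of these steps. Taken as it is, this step's barrier at B3LYP/def2-SVP misses the one at B3LYP-D3(BJ)/def2-SVP by 0.4 kcal/mol; with the median added it reads 45.2 kcal/mol and misses by 0.4 kcal/mol: within the allowance. This step belongs to the 60 steps counted.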